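`CO[CH2:9][NH2:8].O=[C:5]=[NH:4]`

The forecaster pictured a double hydrogen transfer between two neutral molecules, with hydride character in the hydrogen going to C5 and proton character in the hydrogen going to N4. It reasoned that the six-membered cycle would be a comfortable geometry for such a shuttle. It reasoned that moving both hydrogens in concert would avoid charge separation and should keep the barrier in check. The forecaster expected neither transfer to be far along at the saddle point. C9-H9 should be stretched only in part, and N4-H8 should be formed only in part. With both transfers about midway, the transition state should sit centrally between complex and products.

What has to be known before any of that can be tested? First, who carries what. Partner A is `CO[CH2:9][NH2:8]`, which bears N8, H9, H8 and C9, and partner B is `[NH:4]=[C:5]=O`, which bears N4 and C5. Two bonds form, C5-H9 and N4-H8, and two break, C9-H9 and N8-H8. C9-N8 rises to a double bond, and N4-C5 drops to a single bond. The reacting atoms C9, H9, C5, N4, H8 and N8 form a ring of six atoms at the transition state.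

Does the structure between the two ends of the path count as a saddle point? It carries a single imaginary frequency of 537i cm-1. Which stretching carries that mode? Of the stretching of the four forming and breaking bonds in the imaginary mode, C9-H9 makes up 47%, and of the stretching of the four forming and breaking bonds in the imaginary mode, N8-H8 makes up 4%.

A word on the yardstick comes before any talk of bonds: the bond orders are of Wiberg's kind, in the IAO basis, at B3LYP-D3(BJ)/def2-SVP. Where does H9 stand? The calculation pairs C9-H9 at 1.12 Å at the reactant end of the path with C9-H9 at 1.54 Å at the transition state. The forecast of 1.32 Å for C9-H9 is 0.22 Å shorter than the calculated value. At its destination the optimised structure has C5-H9 at 1.26 Å, and the path closes on C5-H9 at 1.12 Å at the product end of the path. What of H8? Its bond to N8 appears as N8-H8 at 1.01 Å at the reactant end of the path and N8-H8 at 1.08 Å at the transition state. The remaining contact comes as a pair of values, N4-H8 at 1.03 Å at the product end of the path and N4-H8 at 1.69 Å at the transition state. The forecast of 1.30 Å for N4-H8 is 0.39 Å shorter than the calculated value.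

Only now does energy enter, and its terms have to be fixed. The level is ωB97M-V/def2-TZVP//B3LYP-D3(BJ)/def2-SVP in the gas phase and the energies are given in electronic energy, unless something else is named; a barrier is counted from the complex of the two partners. What does the step release or cost overall? The balance is a reaction energy in electronic energy between the minima at the two ends of the path at ωB97M-V/def2-TZVP//B3LYP-D3(BJ)/def2-SVP in the gas phase that comes to -8.7 kcal/mol. What does it take to bend both molecules into the saddle-point shape? The electronic distortion energy of partner A at B3LYP-D3(BJ)/def2-SVP in the gas phase, 43.4 kcal/mol, is larger than that of partner B, 37.4 kcal/mol. What comes back from their contact? The calculation gives an electronic interaction energy of -49.1 kcal/mol between the two distorted partners at the transition state at B3LYP-D3(BJ)/def2-SVP in the gas phase. Which pairing of frontier orbitals lies closer in energy? The gap from the HOMO of partner B to the LUMO of partner A at B3LYP-D3(BJ)/def2-SVP, 9.7 eV, is larger than the gap from the HOMO of partner A to the LUMO of partner B at B3LYP-D3(BJ)/def2-SVP, 6.6 eV. How high is the climb itself? With the saddle point and the minima on both sides kept as optimised at B3LYP-D3(BJ)/def2-SVP, the barrier in electronic energy above the complex of the two partners in the gas phase comes to 30.7 kcal/mol at B3LYP-D3(BJ)/def2-SVP, 40.6 kcal/mol at M06-2X/def2-TZVP and 40.4 kcal/mol at ωB97M-V/def2-TZVP. The blind forecast of 28.0 kcal/mol for the barrier in electronic energy above the complex of the two partners at ωB97M-V/def2-TZVP//B3LYP-D3(BJ)/def2-SVP in the gas phase lies 12.4 kcal/mol under the calculated value.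

What remains is the look of the transition state, and that asks how far each bond has come. C9-H9 has made 66% of its change in bond order at the transition state, and C5-H9 has made 65% of its change in bond order. On the nitrogen side, N8-H8 has made 25% of its change in bond order, and N4-H8 has made 22% of its change in bond order. The forecaster expected both transfers to be about midway, but H9 is past that point and H8 falls short of it. Which of the departing bonds has gone further? At the transition state, C9-H9 is further along than N8-H8. And of the forming bonds? C5-H9 is further along than N4-H8 at the transition state. The heavy-atom skeleton carries a bond order of 1.33 for C9-N8 at the transition state and a bond order of 1.60 for N4-C5. On average the four forming and breaking bonds stand at 45% of their change in bond order, with a synchronicity of 0.69 at the transition state. The blind forecast that the transition state would be central holds: the saddle point is central.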